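In `CC[C:2](=[O:6])/[C:4](c1ccco1)=[C:9](/C)[O:7][SiH3:3]>>CC/[C:2]([O:6][SiH3:3])=[C:4](\c1ccco1)[C:9](C)=[O:7]`, O6-Si3 forms and O7-Si3 breaks. As drawn, from left to right, this step is a 1,5-shift of a silyl group between the two oxygens of a silyl enol ether of a 1,3-dicarbonyl compound. Without its labels the reactant is `CCC(=O)/C(=C(/C)O[SiH3])c1ccco1`. It has a chain of three carbons, C2, C4 and C9, with an oxygen on each end carbon. C2 is a ketone carbon: it carries an ethyl group, a double bond to O6 and a single bond to C4. C4 is the middle carbon of the chain. It carries a furan ring, joined through the ring carbon next to the ring oxygen, and it has a double bond to C9. C9 carries a methyl group and a single bond to O7. O7 carries the silyl group, whose silicon atom Si3 has three hydrogens on it. The two ends of the chain differ, with ethyl on C2 and methyl on C9. Si3 has to pass from O7 to O6. Four bonds of the chain and its oxygens change order in the same step. C2-C4 rises to a double bond, and C9-O7 rises to a double bond. O6-C2 drops to a single bond, and C4-C9 drops to a single bond. No bond of the furan ring, the ethyl group or the methyl group changes. In the product, `CC/[C:2]([O:6][SiH3:3])=[C:4](/[C:9](C)=[O:7])c1ccco1`, C2 bears the ethyl group, the silylated O6 and the new double bond to C4, while C9 bears the methyl group and O7 as a ketone oxygen. Barriers from the reactant at its lowest located minimum, in electronic energy, in the gas phase, on geometries optimised at B3LYP-D3(BJ)/def2-SVP. The barrier of this step: 4.3 kcal/mol at B3LYP-D3(BJ)/def2-SVP; 3.6 kcal/mol at ωB97M-V/def2-TZVP; the move, -0.7 kcal/mol. In its class, 49 steps computed alike, the same change comes to +0.1 kcal/mol in the median and to between -0.5 kcal/mol and +0.5 kcal/mol in eight of ten: this step lies under the lower end of that span. Between B3LYP-D3(BJ)/def2-SVP and ωB97M-V/def2-TZVP the class's median move is small, +0.1 kcal/mol: on a next step of this class computed alike it is the allowance that counts: 0.6 kcal/mol around the barrier at B3LYP-D3(BJ)/def2-SVP with the median added, as in eight of ten or more of these steps. Held against this step: the sum, 4.4 kcal/mol, lies 0.8 kcal/mol from the barrier at ωB97M-V/def2-TZVP, 3.6 kcal/mol: outside the allowance.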